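The drawing of this case already says which groups stand at the reacting atoms: `CS[C:3](=[S:5])[O:9][C@@H:7](C)[CH2:8]C(C)C>>CS[C:3]([SH:5])=[O:9].CC(C)/[CH:8]=[CH:7]/C`. The reactant, `CS[C:3](=[S:5])[O:9][C@@H:7](C)[CH2:8]C(C)C`, is a xanthate ester, and its reacting atoms lie along one chain. C3 bears a methylthio group, the doubly bonded sulfur S5 and the oxygen O9. O9 links C3 to C7. C7 bears a methyl group and one hydrogen, and it is drawn as a stereocentre. Its neighbour C8 bears H8, a second hydrogen and an isopropyl group. S5 is a terminal sulfur, bonded to C3 alone. Two products stand on the right: the sulfur compound `CS[C:3]([SH:5])=[O:9]` and the alkene `CC(C)/[CH:8]=[CH:7]/C`, drawn trans.

As drawn, from left to right, this step is a Chugaev elimination.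

Reading across the arrow atom by atom gives the account of the step. One new bond forms, H8-S5. Two bonds break, H8-C8 and C7-O9. The hydrogen H8 therefore passes from C8 to S5, and the oxygen O9 stays on C3 and parts from C7. Three further bonds change their order as drawn. C8-C7 rises to a double bond, and this is the double bond of the alkene, with the methyl group on C7 and the isopropyl group on C8. O9-C3 rises to a double bond, and C3-S5 drops to a single bond. In the sulfur product, C3 thus bears the methylthio group, the carbonyl oxygen O9 and S5, which now carries the former H8 as a thiol group.

The groups outside this set of atoms stand unchanged on both sides of the arrow: the methylthio group on C3, the methyl group on C7, and the isopropyl group and second hydrogen on C8. C7 keeps its own hydrogen as well, and it is no stereocentre in the alkene as drawn. The one molecule on the left becomes two on the right, and all six bond changes belong to this single step. The drawing fixes which bonds change; it gives no measure of how far each has come at any point between the two ends. At the saddle point the reacting atoms form a ring of six atoms: H8, S5, C3, O9, C7 and C8.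

Counted from the minimum at the reactant end of the path, the energies are electronic, at B3LYP-D3(BJ)/def2-SVP in the gas phase; how far a bond has come is measured by the share made of its change in Wiberg bond order from end to end of the path. 30.7 kcal/mol is the barrier, +6.2 kcal/mol the reaction energy. The saddle point in numbers: H8-S5 1.86 Å (bond order 0.28), H8-C8 1.22 Å (bond order 0.61) and C7-O9 2.16 Å (bond order 0.24). There the three forming and breaking bonds have come 45% of their way on the mean; in its class, 61 steps computed alike, the median is 45% and eight of ten lie between 40% and 51%: this step lies inside that span. Cut in two at their median reaction energy, +3.3 kcal/mol, these steps part so: the half with the lower reaction energies has its saddle points at a median of 42%, the other half at 48%: in this class the bonds have come less far at the saddle points of the steps with the lower reaction energies; this step is of the half with the higher reaction energies. Three classes computed alike, in the order of their median reaction energies, each with that median and with the median of how far the bonds have come at its saddle points: a 1,3-dipolar cycloaddition of an azide to an alkyne, 153 steps: -66.5 kcal/mol, 22%; a four-centre beta-elimination of a 2-substituted ethylsilane, 33 steps: -6.3 kcal/mol, 54%; this step's class, 61 steps: +3.3 kcal/mol, 45%. In this step's class the bonds have come within 6 points of the class's median in eight of ten or more of the steps: so much to allow for on a next step of the class; less far the lower that next step's reaction energy.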